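Bonds to sort out in `Cc1ccc(-[c:2]2nc[cH:8][n:4][n:1]2)cc1.CO[C:7]#[CH:6]>>CO[c:7]1[cH:8]cn[c:2](-c2ccc(C)cc2)[cH:6]1.[N:4]#[N:1]`: C2-C6 and C8-C7 form, C2-N1 and N4-C8 break. The step drawn here, read from left to right, is a Diels-Alder reaction of a triazine or pyridazine with an alkyne in which dinitrogen leaves in the same kinetic step. From the saddle point the path followed at this level leads down to the aromatic ring and dinitrogen and passes the bicyclic adduct's geometry without stopping at a minimum.

Now the partners. `Cc1ccc(-[c:2]2nc[cH:8][n:4][n:1]2)cc1` is a six-membered triazine ring with three nitrogens. N1 and N4 are neighbours in that ring, and the third nitrogen has no label. Going round from C2, the ring runs through N1, N4, C8, an unlabelled ring carbon with its hydrogen, and the unlabelled nitrogen, then back to C2. C2 and C8 stand across the ring from each other, with the two labelled nitrogens on one bridge between them and the unlabelled carbon and nitrogen on the other. C2 bears the aryl group, a phenyl ring with a methyl group para to the ring junction. C8 bears one hydrogen.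

The other partner, `[CH:6]#[C:7]OC`, is methoxyacetylene, a terminal alkyne. C7 bears the methoxy group through its oxygen, C6 bears one hydrogen, and C6-C7 is the triple bond.

New in `CO[c:7]1[cH:8]cn[c:2](-c2ccc(C)cc2)[cH:6]1` is a six-membered pyridine ring, closed through C2-C6 and C8-C7, with the unlabelled nitrogen as its one ring nitrogen and C6-C7 as one of its ring bonds. In that ring C2 bears the aryl group, C6 a hydrogen, C7 the methoxy group and C8 a hydrogen. N1 and N4 leave as `[N:4]#[N:1]`, with N1-N4 as its triple bond.

The geometries come from B3LYP-D3(BJ)/def2-SVP; the barriers, electronic energies in the gas phase, count from the separated molecules. 19.6 kcal/mol at B3LYP-D3(BJ)/def2-SVP, 22.4 kcal/mol at B3LYP-D3(BJ)/def2-TZVP: this step's barrier moves by +2.8 kcal/mol between the two. Computed alike, 296 steps of its class show a median move of +3.5 kcal/mol; eight of ten moves range from +2.7 kcal/mol to +5.0 kcal/mol: this step lies inside that span. Take what B3LYP-D3(BJ)/def2-SVP gives for the barrier of a next step computed alike, add the class's median, and the result estimates the B3LYP-D3(BJ)/def2-TZVP barrier within an allowance of 1.5 kcal/mol: for eight of ten or more of the counted steps the allowance was enough. The bare distance between this step's two barriers is 2.8 kcal/mol; adding the median gives 23.1 kcal/mol and leaves 0.7 kcal/mol: within the allowance. This step is not among the 296 steps counted.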